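The structures as drawn are the place to begin in this case: `CC(C)/[CH:5]=[S+:4]/[O-:7].C/[CH:1]=[CH:6]\C=O>>CC(C)[C@H:5]1[S:4][O:7][C@H:1](C)[C@@H:6]1C=O`. On the left stands a chain of three atoms, C5, S4 and O7. C5 bears an isopropyl group and one hydrogen, S4 bears the formal positive charge, and O7 bears the formal negative charge. C5 is joined to S4 by a double bond, and S4 is joined to O7 by a single bond. The second partner is an alkene whose double bond is C6-C1. C1 bears a methyl group, C6 bears a formyl group, and these two groups are drawn cis to each other.

On the right, C5 is bonded to C6 and O7 is bonded to C1, so each end of the chain has joined one end of the alkene. The product is a saturated ring of five atoms, in the sequence C5, S4, O7, C1, C6, with sulfur and oxygen as neighbours. The connectivity places the isopropyl-bearing C5 beside the formyl-bearing C6, and it places the methyl-bearing C1 on oxygen. Three ring carbons, C5, C1 and C6, are drawn as stereocentres, and no atom of the product carries a formal charge. S4 keeps both of its neighbours from the chain. C5-C6 and O7-C1 are new bonds, and both form in the same step. At the saddle point the reacting atoms form a ring of five atoms, and the arrangement is exo, with the formyl group s-trans to the C6-C1 double bond. The open question for this case is the height of that saddle point.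

Energies are electronic, at B3LYP-D3(BJ)/def2-SVP; the barrier is counted from the complex of the two partners; each number in a solvent rests on single points at the gas-phase geometries and is set against the gas phase; 0.5 kcal/mol or less counts as about the same. For passage over this saddle point the calculation gives a barrier of 13.8 kcal/mol in the gas phase. The conductor-like model raises the barrier by 0.4 kcal/mol in acetonitrile and raises it by 0.2 kcal/mol in toluene: both count as about the same as in the gas phase. SMD lowers the barrier by 0.1 kcal/mol in acetonitrile and lowers it by 0.1 kcal/mol in toluene: both count as about the same as in the gas phase. For each solvent the two continuum models, the conductor-like one and SMD, give barriers within 0.5 kcal/mol of each other. The formyl group on C6 stands outside the set of reacting atoms, and its carbon-oxygen double bond is drawn on both sides of the arrow. The charges are IAO charges. The labelled atoms are C5, S4 and O7 of the three-atom chain and C1 and C6 of the alkene; at them C5-C6 and O7-C1 form, and C5-S4 and C6-C1 each drop to a single bond. Signs aside, the labelled atoms bear 0.53 e less charge at the transition state than at the reactant end of the path. Take 100 steps computed alike whose labelled atoms bear over 0.10 e less charge, signs aside, at the transition state: acetonitrile in the conductor-like model lowers the barrier in 31 of them, leaves it about the same in 36 and raises it in 33; this step is among the 36 with about the same barrier; in SMD acetonitrile leaves this step's barrier about the same. A basis as small as def2-SVP describes oxidised sulfur poorly. On the same geometries the more reliable ωB97M-V/def2-TZVP gives this step a gas-phase barrier of 21.4 kcal/mol.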